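The step `Cc1cccc[c:4]1[O:1][C:2](C)=[S:6]>>Cc1cccc[c:4]1[S:6][C:2](C)=[O:1]` demands that one bond be made, C4-S6, and one be broken, C4-O1. The step drawn here, read from left to right, is a 1,3 shift of an aryl group from oxygen to sulfur in O-aryl thiono compounds. In the structures, C4 is the ring carbon that carries O1 on the left and S6 on the right, and a methyl group stands on the neighbouring ring carbon. C2 keeps its own methyl group and is bonded to both O1 and S6 on each side of the arrow. At C2 the drawn bonds change as well: O1-C2 rises to a double bond, and C2-S6 drops to a single bond.

What is the height of the saddle point between these two structures? Is that height a single number, or does it depend on where the count starts, on the method, and on what surrounds the molecule? Which of these choices move it, and by how much?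

An energy needs a convention. The setting, unless another is named: electronic energy, ωB97M-V/def2-TZVP//B3LYP-D3(BJ)/def2-SVP, the gas phase, with a barrier measured from the reactant at its lowest located minimum. For this shift of the aryl group, the calculation finds a 44.3 kcal/mol barrier at ωB97M-V/def2-TZVP//B3LYP-D3(BJ)/def2-SVP in the gas phase, in electronic energy, above the reactant at its lowest located minimum.

Where does the count start? One molecule stands on each side of the arrow. The minimum at the reactant end of the path is a starting point of its own. Counted from there, the path has a 44.3 kcal/mol barrier at ωB97M-V/def2-TZVP//B3LYP-D3(BJ)/def2-SVP in the gas phase, in electronic energy, above the minimum at the reactant end of the path.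

What happens when the method is exchanged and the structures are kept? One set of structures, the saddle point and the minima on both sides as optimised at B3LYP-D3(BJ)/def2-SVP, gives a barrier in electronic energy above the reactant at its lowest located minimum in the gas phase of 41.9 kcal/mol at B3LYP-D3(BJ)/def2-SVP, 41.8 kcal/mol at B3LYP/6-31G(d), 48.1 kcal/mol at M06-2X/6-31G(d) and 44.3 kcal/mol at ωB97M-V/def2-TZVP. Taking the method of the geometries as the reference, in electronic energy in the gas phase, the change from B3LYP-D3(BJ)/def2-SVP to B3LYP/6-31G(d)//B3LYP-D3(BJ)/def2-SVP moves the barrier, counted from the reactant at its lowest located minimum, by 0.1 kcal/mol: the two values count as about the same. Beside this comparison stands a second one: in electronic energy in the gas phase, the change from B3LYP-D3(BJ)/def2-SVP to M06-2X/6-31G(d)//B3LYP-D3(BJ)/def2-SVP raises the barrier, counted from the reactant at its lowest located minimum, by 6.2 kcal/mol.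

The last question concerns the surroundings of the molecule, and four continuum treatments address it, two for each of two solvents. For one solvent, at B3LYP-D3(BJ)/def2-SVP, in electronic energy, a conductor-like polarizable continuum model of acetonitrile in place of the gas phase moves the barrier, counted from the reactant at its lowest located minimum, by 0.1 kcal/mol: the two values count as about the same, and at B3LYP-D3(BJ)/def2-SVP, in electronic energy, the SMD (solvation model based on density) continuum model of acetonitrile in place of the gas phase moves the barrier, counted from the reactant at its lowest located minimum, by 0.1 kcal/mol: the two values count as about the same. For the other, at B3LYP-D3(BJ)/def2-SVP, in electronic energy, a conductor-like polarizable continuum model of toluene in place of the gas phase moves the barrier, counted from the reactant at its lowest located minimum, by 0.0 kcal/mol: the two values count as about the same, and at B3LYP-D3(BJ)/def2-SVP, in electronic energy, the SMD (solvation model based on density) continuum model of toluene in place of the gas phase moves the barrier, counted from the reactant at its lowest located minimum, by 0.1 kcal/mol: the two values count as about the same.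

Where does the step lead once the saddle point is passed? The step has a -10.5 kcal/mol reaction energy at B3LYP-D3(BJ)/def2-SVP in the gas phase, in electronic energy, between the minima at the two ends of the path. The path ends with a -11.5 kcal/mol reaction energy at ωB97M-V/def2-TZVP//B3LYP-D3(BJ)/def2-SVP in the gas phase, in electronic energy, between the minima at the two ends of the path.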